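Take a look at this ring with me: `[H]/N=[C:9]1/[O:1][N:8]=[N:6][CH2:5]1`. What sits on the reacting atoms? C9 carries an imine group outside the ring, and its other two neighbours are O1 and the methylene carbon C5. C5 is joined on its far side to N6. O1 links C9 to N8, and N8 and N6 share a double bond. Walk around it and you count five ring atoms.

Now look at where this ends up: `[H]/N=[C:9]1/[O:1][N:8]=[N:6][CH2:5]1>>N=[C:9]=[CH2:5].[N+:8](=[N-:6])=[O:1]`. What has to happen? Two bonds break, C5-N6 and C9-O1, and the ring comes apart into two molecules, `[CH2:5]=[C:9]=N` and `[N-:6]=[N+:8]=[O:1]`. C5-C9 rises to a double bond, and O1-N8 rises to a double bond. N8 and N6 stay bonded to each other. At the saddle point, the reacting atoms form a ring of five atoms.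

The saddle point and the minima on both sides were optimised at B3LYP-D3(BJ)/def2-SVP, and every other level you meet today is a single point on those geometries. So here are your questions. How high is this barrier, and how far does the number differ from level to level?

One convention before we go on: what follows is electronic energy at B3LYP-D3(BJ)/def2-SVP in the gas phase wherever nothing else is named, with each barrier counted from the minimum at the reactant end of the path. Let us take the shifts before the barriers. Start with the level that keeps the same basis set. Going from B3LYP-D3(BJ)/def2-SVP to B3LYP/def2-SVP//B3LYP-D3(BJ)/def2-SVP, in electronic energy in the gas phase, moves the barrier, counted from the minimum at the reactant end of the path, by 0.2 kcal/mol, which counts as about the same. And the level that has another functional and another basis set? Going from B3LYP-D3(BJ)/def2-SVP to ωB97M-V/def2-TZVP//B3LYP-D3(BJ)/def2-SVP, in electronic energy in the gas phase, raises the barrier, counted from the minimum at the reactant end of the path, by 10.2 kcal/mol.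

So what are the barriers themselves? Keep the same order of levels, with the geometry's own level at the front: the barrier in electronic energy above the minimum at the reactant end of the path in the gas phase, always with the saddle point and the minima on both sides as optimised at B3LYP-D3(BJ)/def2-SVP, comes to 46.4 kcal/mol at B3LYP-D3(BJ)/def2-SVP, 46.6 kcal/mol at B3LYP/def2-SVP and 56.6 kcal/mol at ωB97M-V/def2-TZVP.

What about the two ends of the path? The calculation finds a reaction energy of 13.7 kcal/mol in electronic energy between the minima at the two ends of the path at B3LYP-D3(BJ)/def2-SVP in the gas phase. Next comes a reaction energy of 12.4 kcal/mol in electronic energy between the minima at the two ends of the path at B3LYP/def2-SVP//B3LYP-D3(BJ)/def2-SVP in the gas phase. The third entry is a reaction energy of 19.2 kcal/mol in electronic energy between the minima at the two ends of the path at ωB97M-V/def2-TZVP//B3LYP-D3(BJ)/def2-SVP in the gas phase.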